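`c1ccc([N+:6](=[CH2:2])[O-:4])cc1.FC(F)[C:5]#[CH:3]>>FC(F)[C:5]1=[CH:3][O:4][N:6](c2ccccc2)[CH2:2]1`

`CC[N+:6](=[CH2:2])[O-:4].FC(F)[C:5]#[CH:3]>>CC[N:6]1[CH2:2][C:5](C(F)F)=[CH:3][O:4]1`

The two reactions shown share their class: either one, taken from left to right as drawn, is a 1,3-dipolar cycloaddition of a nitrone to an alkyne.

The one change is on nitrogen: where the phenyl member has a phenyl ring on N6, the ethyl member has an ethyl group. The left-hand side of either reaction holds two separate molecules. One is the nitrone, with N6 carrying a positive formal charge, double-bonded to the methylene carbon C2 and singly bonded to O4, which carries the negative charge. The other is the alkyne, with a triple bond between C5, the carbon bearing the difluoromethyl group, and the terminal carbon C3. The right-hand side is one molecule, a five-membered ring that runs N6, C2, C5, C3, O4 and carries no formal charges. Two bonds are new on that side, in both members: C2-C5 forms, joining the methylene carbon to the substituted alkyne carbon, and O4-C3 forms, joining the oxygen to the terminal one. C2-N6 drops to a single bond. C5-C3 drops to a double bond, which lies inside the ring. The changed group sits directly on N6, an atom whose bonds change: on the nitrone nitrogen on the left-hand side, on the ring nitrogen on the right-hand side.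

For both members the reaction energy is taken between the separate, relaxed molecules of the two sides, right-hand side less left-hand side; lower means more negative or less positive, and a lower member is named only where the two differ by more than 1.0 kcal/mol; what is compared throughout is the reaction energy at B3LYP-D3(BJ)/def2-SVP in the gas phase; the same structures, optimised at B3LYP-D3(BJ)/def2-SVP, are used for both kinds of energy, and the harmonic frequencies come from that level; the conditions behind a free energy are an ideal gas at 1 atm for each molecule, and 298.15 K; both reactions join two molecules into one; the entropy lost with the free motion of two molecules enters only the free energy, with a plus sign.

For the reaction energy in electronic energy the calculation returns -60.4 kcal/mol for the phenyl member and -56.0 kcal/mol for the ethyl member, so that the phenyl member lies 4.4 kcal/mol lower.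

In free energy the phenyl member shows a reaction energy of -43.7 kcal/mol, the ethyl member one of -38.8 kcal/mol: the phenyl member is lower in reaction energy by 4.9 kcal/mol.

The difference, the ethyl member's reaction energy less the phenyl member's, is what a formal exchange would cost or give: the ethyl member's reaction forwards together with the phenyl member's backwards.

As the kind of energy changes, the phenyl member's reaction energy shifts by +16.7 kcal/mol, the ethyl member's by +17.2 kcal/mol; that takes the difference from +4.4 kcal/mol to +4.9 kcal/mol: a change of 0.5 kcal/mol.

In this class, where 299 pairs of 305 reactions are counted, this change of the kind of energy shifts a reaction energy by 16.8 kcal/mol and the difference within a pair by 0.5 kcal/mol, median sizes; in eight pairs out of ten the difference changes by at most 1.1 kcal/mol; 191 pairs can be ranked in electronic energy, and in free energy the ranking is unchanged in 175, reversed in none and lost, as too close, in 16; this pair is part of that count.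

On a further pair from this class, the difference in free energy can be put equal to the one in electronic energy, a rule that is off by 1.1 kcal/mol or less eight times out of ten; of the 191 ranked pairs the ranking survives in 175; the 0.5 kcal/mol of a difference compares with 16.8 kcal/mol for a reaction energy on its own: at least double; the 1.1 kcal/mol reflects how the differences scatter, not how accurate the harmonic treatment is.

For this pair the rule is off by 0.5 kcal/mol, a miss within the 1.1 kcal/mol that covers eight pairs in ten; and the phenyl member keeps the lower reaction energy from electronic energy to free energy.

How often such an estimate holds was counted on some computed cases of the class; for further cases it may hold less often.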